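`N/[CH:1]=[N:6]/[CH:7]=[O:5].[H][H]`

Six atoms make up the ring in which the bonds change at the saddle point: C1, N6, C7, O5, Ha and Hb. The chain partner is `N/[CH:1]=[N:6]/[CH:7]=[O:5]`, and the small partner is `[H][H]`. In the chain, C1 is doubly bonded to N6, N6 is singly bonded to C7, and C7 carries the carbonyl oxygen O5. Dihydrogen lies across the two ends of this four-atom stretch.

The product `N[CH2:1]/[N:6]=[CH:7]\[OH:5]` tells what has to happen. C1-Hb forms at the carbon end. O5-Ha forms at the oxygen end. Ha-Hb breaks. Inside the chain the double bonds change places: C1-N6 drops to a single bond, C7-N6 rises to a double bond, and C7-O5 drops to a single bond. All six changes belong to this one step.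

The saddle point and the minima on both sides of it were optimised at B3LYP-D3(BJ)/def2-SVP. Two further levels were then applied as single points to those structures. How high is the barrier for splitting dihydrogen across this chain? And by how much does the number differ when the level is changed?

A word on conventions: unless something else is named, an energy here is an electronic energy at B3LYP-D3(BJ)/def2-SVP in the gas phase, and a barrier is counted from the separated molecules. For this step, the barrier in electronic energy above the separated molecules in the gas phase, always with the saddle point and the minima on both sides as optimised at B3LYP-D3(BJ)/def2-SVP, comes to 27.1 kcal/mol at B3LYP-D3(BJ)/def2-SVP, 29.6 kcal/mol at B3LYP/def2-SVP and 32.6 kcal/mol at M06-2X/def2-TZVP.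

Now the shifts against the level of the geometries, in the same order. With the dispersion-free variant, going from B3LYP-D3(BJ)/def2-SVP to B3LYP/def2-SVP//B3LYP-D3(BJ)/def2-SVP, in electronic energy in the gas phase, raises the barrier, counted from the separated molecules, by 2.5 kcal/mol. For the other level, going from B3LYP-D3(BJ)/def2-SVP to M06-2X/def2-TZVP//B3LYP-D3(BJ)/def2-SVP, in electronic energy in the gas phase, raises the barrier, counted from the separated molecules, by 5.5 kcal/mol.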